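Which bonds have to be made and which broken in `CC[C:6](C)=[N+:3]=[N-:8].CO[CH:5]=[CH2:2]>>CC[C@:6]1(C)[N:3]=[N:8][C@@H:5](OC)[CH2:2]1`? Two have to be made: C6-C2 forms, and N8-C5 forms. As drawn, nothing is broken outright. What else do you see changing? Look at the two double bonds that lose their second link: C6-N3 drops to a single bond, and C2-C5 drops to a single bond. N3-N8 is drawn as a double bond on both sides of the arrow.

Now, what sits on each atom? The diazo compound `CC[C:6](C)=[N+:3]=[N-:8]` brings three of the reacting atoms. C6 carries a methyl group and an ethyl group, N3 is the middle nitrogen with the formal positive charge, and N8 is the terminal nitrogen with the formal negative charge. The vinyl ether `[CH2:2]=[CH:5]OC` brings the other two. C5 carries the methoxy group and one hydrogen, and C2 is the methylene end.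

So which end meets which? You can read that off the product `CC[C@@:6]1(C)[CH2:2][C@H:5](OC)[N:8]=[N:3]1`: C6 is joined to the methylene end C2, and N8 is joined to C5, the carbon with the methoxy group. Walk around the drawn ring and you pass C6, N3, N8, C5 and C2, then return to C6, which makes five ring atoms. The formal charges are gone, and both nitrogens are neutral. C6 now holds methyl, ethyl, N3 and C2, while C5 holds methoxy, hydrogen, N8 and C2, so each of these two carbons is a stereocentre.

What lies between the two sides? At the saddle point, the reacting atoms form a ring of five atoms. How high is that pass?

Energies are electronic, at B3LYP-D3(BJ)/def2-SVP; the barrier is counted from the complex of the two partners; each number in a solvent rests on single points at the gas-phase geometries and is set against the gas phase; 0.5 kcal/mol or less counts as about the same. For this ring closure, the calculation gives a barrier of 15.9 kcal/mol in the gas phase. Acetonitrile lowers the barrier by 0.2 kcal/mol in the conductor-like model and lowers it by 0.1 kcal/mol in SMD: both count as about the same as in the gas phase. Toluene lowers the barrier by 0.1 kcal/mol in the conductor-like model and lowers it by 0.1 kcal/mol in SMD: both count as about the same as in the gas phase. In the conductor-like model the barrier comes out about the same in acetonitrile and in toluene: 0.1 kcal/mol apart. Charges are IAO charges. The labelled atoms are C6, N3 and N8 of the diazo compound and C5 and C2 of the vinyl ether, and at them C6-C2 forms, N8-C5 forms, C6-N3 drops to a single bond and C2-C5 drops to a single bond. The labelled atoms bear 0.23 e less charge, whatever its sign, at the transition state than at the reactant end of the path. In every 100 steps computed alike whose labelled atoms bear over 0.10 e less charge, signs aside, at the transition state, acetonitrile in the conductor-like model lowers the barrier in 31, raises it in 32 and leaves it about the same in 37: this step belongs to the 37 with about the same barrier; in SMD acetonitrile leaves this step's barrier about the same.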